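`CSc1ccc([N:9]=[N+:5]=[N-:7])cc1.N#C[C:8](C#N)=[CH2:6]`

Notes to self on one change of group. One alkene serves both reactions, `[CH2:6]=[C:8](C#N)C#N`: C8 carries two cyano groups and C6 is a bare methylene end. The azide supplies N9, N5 and N7, and the group that varies stands directly on N9, an atom that gains a bond. In one member this group is 4-(methylthio)phenyl, in `CSc1ccc(N=[N+]=[N-])cc1`; in the other it is cyanomethyl, in `N#CCN=[N+]=[N-]`. Drawn with labels, the first reaction is `CSc1ccc([N:9]=[N+:5]=[N-:7])cc1.N#C[C:8](C#N)=[CH2:6]>>CSc1ccc([N:9]2[N:5]=[N:7][CH2:6][C:8]2(C#N)C#N)cc1` and the second is `N#CC[N:9]=[N+:5]=[N-:7].N#C[C:8](C#N)=[CH2:6]>>N#CC[N:9]1[N:5]=[N:7][CH2:6][C:8]1(C#N)C#N`. N9-C8 and N7-C6 are the new bonds, and N9-N5 and C8-C6 each drop to a single bond. The product has a five-membered ring holding N9, N5, N7, C6 and C8.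

The forecaster reasoned that an alkene with two cyano groups on one carbon would be strongly electron-poor. It reasoned that the electron supply of the azide should then govern the barrier. The methylthio group should feed lone-pair density through the ring to the azide nitrogens. The cyano group of the cyanomethyl member should drain density from the azide. The forecaster expected the 4-(methylthio)phenyl member to have the lower barrier and guessed how wide the gap would be.

Here the level is ωB97M-V/def2-TZVP//B3LYP-D3(BJ)/def2-SVP in the gas phase, energies are told in electronic energy and a barrier is measured from the separated molecules, save where something else is named. On direction: the blind forecast that the 4-(methylthio)phenyl member would have the lower barrier holds: the barrier in electronic energy above the separated molecules at ωB97M-V/def2-TZVP//B3LYP-D3(BJ)/def2-SVP in the gas phase for the 4-(methylthio)phenyl member, 16.8 kcal/mol, is lower than that for the cyanomethyl member, 19.4 kcal/mol. The blind forecast of 3.5 kcal/mol for the gap by which the 4-(methylthio)phenyl member would lie below the other, both barriers taken in electronic energy above the separated molecules at ωB97M-V/def2-TZVP//B3LYP-D3(BJ)/def2-SVP in the gas phase, came out 0.9 kcal/mol too large, which counts as a hit. As a single figure for the change of group, the barrier in electronic energy above the separated molecules at ωB97M-V/def2-TZVP//B3LYP-D3(BJ)/def2-SVP in the gas phase of the 4-(methylthio)phenyl member lies 2.6 kcal/mol below that of the cyanomethyl member. For comparison, the barrier in electronic energy above the separated molecules at B3LYP-D3(BJ)/def2-SVP in the gas phase for the 4-(methylthio)phenyl member, 9.0 kcal/mol, is lower than that for the cyanomethyl member, 13.2 kcal/mol.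

Now the two transition states, one bond at a time. Bond orders are Wiberg bond orders in the IAO basis and charges are IAO charges, at B3LYP-D3(BJ)/def2-SVP. The varied group stands on N9. The bond to look at next is N9-C8, the one that N9 itself makes. N9-C8 at the transition state of the cyanomethyl member, 2.23 Å, is shorter than that bond at the transition state of the 4-(methylthio)phenyl member, 2.37 Å. At the other end of the azide, N7 bonds to the methylene carbon C6. The two members are about the same in the N7-C6 distance and the charge on C6, all at the transition state.

Within each member, the two new bonds can be set against each other. N9-C8 at the transition state of the 4-(methylthio)phenyl member, 2.37 Å, is longer than N7-C6, 1.88 Å. N9-C8 at the transition state of the cyanomethyl member, 2.23 Å, is longer than N7-C6, 1.89 Å. At the transition state of the 4-(methylthio)phenyl member, N9-C8 is less advanced than N7-C6. For where the saddle points stand on the path, the transition state is early in both members.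

Now the carbon that N9 bonds to, with its two cyano groups. The charge on C8 at the transition state of the cyanomethyl member, -0.06 e, is more positive than that at the transition state of the 4-(methylthio)phenyl member, -0.10 e. And where the step ends, at the ring: the reaction energy in electronic energy between the separate, relaxed molecules of the two sides at ωB97M-V/def2-TZVP//B3LYP-D3(BJ)/def2-SVP in the gas phase for the cyanomethyl member, -20.9 kcal/mol, and that for the 4-(methylthio)phenyl member, -20.5 kcal/mol, are about the same.

Does the N9-C8 distance at the transition state go along with the barrier?

In this pair the lower barrier in electronic energy above the separated molecules at ωB97M-V/def2-TZVP//B3LYP-D3(BJ)/def2-SVP in the gas phase goes with the longer N9-C8 distance at the transition state.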